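How high is the barrier when an aryl radical bonds to the allyl ether beside it? Here is the step as drawn: `C([CH:5]=[CH2:4])Oc1[c:1]cccc1SC=C1C(CCCC1=O)=O>>C1CCC(C(C1=O)=CSc1ccc[c:1]2c1OC[CH:5][CH2:4]2)=O`. Read left to right, the step is a six-membered ring closure by an aryl radical onto an allyl group.

Start with what the drawing shows. The radical carbon is C1. The ring carbon next to it carries the oxygen, and that oxygen holds a methylene group joined to the alkene of C5 and C4, with C4 as its terminal carbon. The next ring carbon along carries the sulfur, with its side chain and six-membered diketone ring, and no drawn bond changes there. One bond forms, C4-C1. Nothing breaks as drawn. C4-C5 drops to a single bond, and C5 carries the radical in the product.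

So two questions come up. How close do C4 and C1 stand at the saddle point? And how much has the alkene bond stretched there?

The calculation returns a C4-C1 separation of 2.31 Å at the saddle point, with C4-C5 measuring 1.34 Å in the transition state. The alkene of the reactant gives the comparison, C4-C5 measuring 1.32 Å at the reactant end of the path. The closed ring has C4-C1 of length 1.51 Å at the path's end, beside C4-C5 at 1.48 Å at the product end of the path.

Now the cost of all this. For the energies, values are gas-phase electronic energy, measured from the minimum on the reactant side. Both geometries and energies were obtained with a neural network potential, OrbMol v2. The radical faces a barrier that comes to 7.9 kcal/mol. And where does the step finish? The ring closure comes out with a reaction energy of -39.0 kcal/mol between the minima at either end. One initial conformer stands behind the barrier. The potential was built to copy ωB97M-V/def2-TZVPD.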